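Start with what the forecaster could see: the structures, the bonds that change, the level, the medium and the question. What it could not see was any number from the calculation. You get the same view: `CN(C)C(=O)[C:8]([O:5][CH2:9][C:4]#[CH:7])=[CH2:1]>>CN(C)C(=O)[C:8](=[O:5])[CH2:1][CH:7]=[C:4]=[CH2:9]`.

The step drawn here, read from left to right, is a propargyl Claisen-type [3,3]-sigmatropic rearrangement to an allene.

What can you read off the drawing? On the left, C8 carries the dimethylamide group, the ether oxygen O5 and a double bond to the methylene end C1. O5 is joined to the methylene carbon C9, C9 is joined to C4, and C4 is triply bonded to the terminal carbon C7. On the right, C1-C7 has formed and O5-C9 has broken. C8-O5 has risen to a double bond and C1-C8 has dropped to a single bond, while C7, C4 and C9 make up the allene.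

How high should the barrier be? The forecaster reasoned that the dimethylamide group on C8 would polarise the enol ether and lower the barrier somewhat. It thought the alkyne a poorer partner than an alkene, since C7 would have to bend out of line to reach C1. The forecaster judged that these two effects would roughly cancel. The forecaster guessed a figure for the barrier on that footing, with a slight allowance for the amide.

What should the transition state look like? The forecaster pictured a six-membered ring of the reacting atoms. It reasoned that the breaking bond should be weaker and longer than the forming carbon-carbon bond. The forecaster guessed one length for C1-C7 and one for O5-C9 at that point. The forecaster concluded that both bonds would be made or broken to similar degrees, which would make the transition state central.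

Now you turn to the calculation. Barriers are counted from the reactant at its lowest located minimum; unless something else is named they are given in electronic energy, in the gas phase, at ωB97M-V/def2-TZVP//B3LYP-D3(BJ)/def2-SVP. What is the energy balance of the whole step? The calculation has a -25.6 kcal/mol reaction energy in electronic energy between the separate, relaxed molecules of the two sides at ωB97M-V/def2-TZVP//B3LYP-D3(BJ)/def2-SVP in the gas phase.

And the climb to the saddle point? On the geometries optimised at B3LYP-D3(BJ)/def2-SVP, the saddle point's and those of the minima on both sides, the barrier in electronic energy above the reactant at its lowest located minimum in the gas phase comes to 24.3 kcal/mol at B3LYP-D3(BJ)/def2-SVP, 24.0 kcal/mol at B3LYP/6-31G(d), 30.1 kcal/mol at M06-2X/def2-TZVP, 28.8 kcal/mol at ωB97X-D/6-311+G(d,p) and 29.1 kcal/mol at ωB97M-V/def2-TZVP. The blind forecast of 29.0 kcal/mol for the barrier in electronic energy above the reactant at its lowest located minimum at ωB97M-V/def2-TZVP//B3LYP-D3(BJ)/def2-SVP in the gas phase lies 0.1 kcal/mol under the calculated value and counts as a hit.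

What happens once a continuum surrounds the molecule? Going from the gas phase to a conductor-like polarizable continuum model of acetonitrile at B3LYP-D3(BJ)/def2-SVP, in electronic energy, raises the barrier, counted from the reactant at its lowest located minimum, by 1.1 kcal/mol. For the other polarity on offer, going from the gas phase to the SMD (solvation model based on density) continuum model of toluene at B3LYP-D3(BJ)/def2-SVP, in electronic energy, moves the barrier, counted from the reactant at its lowest located minimum, by 0.1 kcal/mol, which counts as about the same.

Next comes the saddle point itself. It has a single imaginary frequency of 512i cm-1, and the path runs in one stage.

Take the new bond, and look at where it ends. The optimised product has a C1-C7 distance of 1.51 Å at the product end of the path. The saddle point has a C1-C7 distance of 2.11 Å at the transition state. The forecast of 2.25 Å for C1-C7 is 0.14 Å longer than the calculated value and counts as a hit.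

What of the breaking bond? The path opens with an O5-C9 distance of 1.43 Å at the reactant end of the path, and the saddle point has an O5-C9 distance of 1.72 Å at the transition state. The forecast of 1.95 Å for O5-C9 is 0.23 Å longer than the calculated value.

How far have these two bonds come? Bond orders are Wiberg bond orders in the IAO basis and charges are IAO charges, at B3LYP-D3(BJ)/def2-SVP. The saddle point carries a bond order of 0.37 for C1-C7 at the transition state and a bond order of 0.59 for O5-C9. The guess that the breaking bond would be weaker and longer than the forming one does not hold: here O5-C9 is shorter than C1-C7 and has the higher bond order. Beside them around the ring stand a bond order of 1.27 for C8-O5 and a bond order of 1.48 for C1-C8. The allene carbons contribute a bond order of 1.32 for C9-C4 and a bond order of 2.43 for C4-C7. C1-C7 has made 37% of its change in bond order, and O5-C9 has made 37% of its change in bond order. At the transition state, C1-C7 and O5-C9 are about equally far along. Of the stretching of the two forming and breaking bonds in the imaginary mode, C1-C7 makes up 50%.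

So what kind of transition state do you have? The blind forecast that the transition state would be central does not hold: this is an early transition state.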